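`COC[c:8]1[n:5][n:4][n:2](C)[n:6]1`

We start with what the drawing gives us. C8 carries a methoxymethyl group, N2 carries a methyl group, and N6 stands between these two atoms in a five-membered ring of one carbon and four nitrogens. N4 and N5 complete the ring and carry no substituent. On the board the whole step is `COC[c:8]1[n:5][n:4][n:2](C)[n:6]1>>COC[C:8]#[N+:6][N-:2]C.[N:5]#[N:4]`. The step drawn here, read from left to right, is a loss of dinitrogen from a 2,5-disubstituted tetrazole to a nitrile imine. Two ring bonds break, C8-N5 and N2-N4, and N4 and N5 leave as a pair. On the right C8-N6 is drawn as a triple bond, with a formal positive charge on N6 and a formal negative charge on N2, and N4-N5 is drawn as the triple bond of dinitrogen. The methoxymethyl group and the methyl group stay where they are.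

What should we make of this before any number comes in? The forecaster reasoned that a high-energy dipole would have to form out of the ring and that the barrier would have to pay for it. The forecaster argued that C8 would be building its triple bond to N6 and that this would pull electron density out of C8-N5. It expected C8-N5 to stretch ahead of N2-N4 because N2 would have to take up a negative charge and would hold on longer. The forecaster judged the step strongly uphill, so the transition state should be late. That transition state should look like the dipole with dinitrogen close to formed. One barrier should carry the whole step, with no plateau on the way.

Now we turn to the calculation. The level is B3LYP-D3(BJ)/def2-SVP in the gas phase and the energies are given in electronic energy, unless something else is named; a barrier is counted from the minimum at the reactant end of the path. Bond orders are Wiberg bond orders in the IAO basis.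

We keep our eyes on the two breaking bonds, C8-N5 and N2-N4, and at 50% of the stretch of the path in which the bonds change the electronic energy at B3LYP-D3(BJ)/def2-SVP in the gas phase is 41.4 kcal/mol above the minimum at the reactant end of the path, with C8-N5 at 1.63 Å (bond order 0.77), N2-N4 at 2.12 Å (0.42). Where does the transition state lie? The transition state lies at 59% of the stretch of the path in which the bonds change. As for its character, the blind forecast that the transition state would be late holds: judged by how far the bond changes have come at the transition state, 68% on average (under 40% early, over 60% late), the transition state is late; the per cent of the stretch says where it lies on the way, which is another measure.

How high does the path reach at that saddle point? The climb comes out as a 50.5 kcal/mol barrier in electronic energy above the minimum at the reactant end of the path at ωB97M-V/def2-TZVP//B3LYP-D3(BJ)/def2-SVP in the gas phase. Beside it we set a 43.5 kcal/mol barrier in electronic energy above the minimum at the reactant end of the path at B3LYP-D3(BJ)/def2-SVP in the gas phase. The blind forecast of 52.0 kcal/mol for the barrier in electronic energy above the minimum at the reactant end of the path at B3LYP-D3(BJ)/def2-SVP in the gas phase lies 8.5 kcal/mol over the calculated value.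

Do C8-N5 and N2-N4 change together or one after the other? The blind forecast that C8-N5 would change before N2-N4 along the path does not hold: along the path C8-N5 lags behind N2-N4. For each bond on its own, N2-N4 reaches half of its change at 31% of the stretch of the path in which the bonds change, and C8-N5 reaches half of its change at 53% of that stretch. How many stages does the path have? The blind forecast that the path would run in one stage holds: the path has a single stage.

We stay with C8-N5 and N2-N4 as the path goes on, and at 100% of the stretch of the path in which the bonds change the electronic energy at B3LYP-D3(BJ)/def2-SVP in the gas phase is 30.9 kcal/mol above the minimum at the reactant end of the path, with C8-N5 at 2.45 Å (bond order 0.07), N2-N4 at 2.51 Å (0.07). The point at 100% of that stretch is not the path's end: its energy stands 8.2 kcal/mol above the minimum at the product end of the path. The calculation gives a 22.7 kcal/mol reaction energy in electronic energy between the minima at the two ends of the path at B3LYP-D3(BJ)/def2-SVP in the gas phase.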